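`CC[N:8]=[N+:3]=[N-:2].C[C:7](C1CC1)=[CH2:1]`

Two bonds have to be made, N8-C1 and N2-C7, and a sceptic wants to see them on the drawing. Here it is, labels and all: `CC[N:8]=[N+:3]=[N-:2].C[C:7](C1CC1)=[CH2:1]>>CC[N:8]1[N:3]=[N:2][C@:7](C)(C2CC2)[CH2:1]1`. As drawn, from left to right, this step is a 1,3-dipolar cycloaddition of an azide to an alkene.

Read the left side with care. The azide is the chain N8, N3, N2: N8 carries the ethyl group, N3 bears the formal plus charge, and N2 bears the formal minus charge and has no other neighbour. The other partner has a double bond from C1, a methylene end, to C7, and C7 also carries a methyl group and a cyclopropyl group. Now the right side. N8 is bonded to C1 and N2 to C7, so N8, N3, N2, C7 and C1 close a ring of five atoms. N8-N3 drops to a single bond, and C1-C7 drops to a single bond. N3-N2 is drawn double on both sides. The three-membered ring on C7 is drawn intact, and the drawing shows no bond broken.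

Every number needs its terms: here the level is B3LYP-D3(BJ)/def2-SVP in the gas phase, energies are told in electronic energy and a barrier is measured from the complex of the two partners, save where something else is named. As for the bonds, the charges are IAO charges and the bond orders are of Wiberg's kind, in the IAO basis.

Where on the path does the transition state stand? The transition state comes at 42% of the stretch of the path in which the bonds change. And what separates N8 from C1 there, and N2 from C7? Once 42% of the stretch of the path in which the bonds change lies behind, the electronic energy at B3LYP-D3(BJ)/def2-SVP in the gas phase has come to 21.3 kcal/mol above the complex of the two partners; N8-C1 measures 2.14 Å (bond order 0.34), N2-C7 measures 2.18 Å (0.33). How high is that point, counted as a barrier? The calculation gives a 21.3 kcal/mol barrier at B3LYP-D3(BJ)/def2-SVP in the gas phase, in electronic energy, above the complex of the two partners. Beside it stands a 25.4 kcal/mol barrier at ωB97M-V/def2-TZVP//B3LYP-D3(BJ)/def2-SVP in the gas phase, in electronic energy, above the complex of the two partners. How much of the change in bond order at N8-C1 and N2-C7 has been made at the transition state? The two forming bonds have made 35% of their change in bond order at the transition state, on average: by that measure (under 40% early, over 60% late) it is early; where it lies on the way, in per cent of the stretch, is another measure. The path has a single stage.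

Now N8-C1 and N2-C7 once more: what do they measure at the close of the stretch? Once 99% of the stretch of the path in which the bonds change lies behind, the electronic energy at B3LYP-D3(BJ)/def2-SVP in the gas phase has come to 12.6 kcal/mol below the complex of the two partners; N8-C1 measures 1.55 Å (bond order 0.93), N2-C7 measures 1.61 Å (0.89). The point at 99% of that stretch is not the path's end: its energy stands 8.7 kcal/mol above the minimum at the product end of the path. The computed step has a reaction energy of -21.3 kcal/mol at B3LYP-D3(BJ)/def2-SVP in the gas phase, in electronic energy, between the minima at the two ends of the path.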